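`CC[C:1](=O)[CH2:4][C:3](=[O:2])[NH:7]C`

Student: How much does the height of this barrier depend on the level at which it is evaluated?

Tutor: Let us begin with the ring in which the bonds change. At the saddle point the reacting atoms form a ring of four atoms: C1, C4, C3 and N7. Now read the reactant, `CC[C:1](=O)[CH2:4][C:3](=[O:2])[NH:7]C`. C1 is the ketone carbon and bears the ethyl group. C4 is the methylene group between the two carbonyl groups. C3 is the amide carbon, joined to O2 and to N7, and N7 carries a methyl group and a hydrogen.

The products are `[O:2]=[C:3]=[CH2:4]` and `CC[C:1](=O)[NH:7]C`. To get there, N7-C1 forms, C4-C1 breaks and N7-C3 breaks. In the drawn structures C4-C3 rises to a double bond. The nitrogen thus passes from one carbonyl carbon to the other, and C4, C3 and O2 leave as a molecule of their own, all in the same step.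

The saddle point and the minima on both sides of it were optimised at B3LYP-D3(BJ)/def2-SVP. Every other level in this discussion is a single point on those geometries.

That leaves your question, which I split into parts. How high is the barrier at the level that found the geometries? What does the same functional give with its dispersion term left out? What does the other functional, with its own basis set, give? And what happens to the reaction energy along the same list of levels?

A word on conventions comes before any number: unless something else is named, an energy here is an electronic energy at B3LYP-D3(BJ)/def2-SVP in the gas phase, and a barrier is counted from the minimum at the reactant end of the path.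

For the barriers, with the saddle point and the minima on both sides kept as optimised at B3LYP-D3(BJ)/def2-SVP, the barrier in electronic energy above the minimum at the reactant end of the path in the gas phase comes to 61.2 kcal/mol at B3LYP/def2-SVP, 59.5 kcal/mol at ωB97M-V/def2-TZVP and 58.1 kcal/mol at B3LYP-D3(BJ)/def2-SVP.

Now the reaction energies, in the same order of levels. With the dispersion term left out, the calculation gives a reaction energy of 26.6 kcal/mol in electronic energy between the minima at the two ends of the path at B3LYP/def2-SVP//B3LYP-D3(BJ)/def2-SVP in the gas phase. At the geometry's own level it gives a reaction energy of 26.2 kcal/mol in electronic energy between the minima at the two ends of the path at B3LYP-D3(BJ)/def2-SVP in the gas phase. For the other functional it gives a reaction energy of 25.4 kcal/mol in electronic energy between the minima at the two ends of the path at ωB97M-V/def2-TZVP//B3LYP-D3(BJ)/def2-SVP in the gas phase.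

Finally the shifts of the barrier against the geometry's own level. As for the dispersion term, at B3LYP-D3(BJ)/def2-SVP, in electronic energy, the D3(BJ) dispersion term lowers the barrier, counted from the minimum at the reactant end of the path, by 3.1 kcal/mol. As for the change of functional and basis set, going from B3LYP-D3(BJ)/def2-SVP to ωB97M-V/def2-TZVP//B3LYP-D3(BJ)/def2-SVP, in electronic energy in the gas phase, raises the barrier, counted from the minimum at the reactant end of the path, by 1.4 kcal/mol.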